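`CC(C)/[CH:4]=[S+:7]/[O-:1].CNC(=O)[CH:2]=[CH2:8]`

Five atoms make up the ring in which the bonds change: C4, S7, O1, C2 and C8. In the calculation the transition state built on them is endo, with the amide carbonyl group s-cis to the C2-C8 double bond. The step as drawn is `CC(C)/[CH:4]=[S+:7]/[O-:1].CNC(=O)[CH:2]=[CH2:8]>>CNC(=O)[C@@H:2]1[O:1][S:7][C@H:4](C(C)C)[CH2:8]1`. The step drawn here, read from left to right, is a 1,3-dipolar cycloaddition of a sulfine (a thiocarbonyl oxide) to an alkene.

On the left, C4 carries the isopropyl group and one hydrogen and is double-bonded to S7. S7 carries a formal plus charge and is single-bonded to O1, which carries a formal minus charge. In the other partner, C8 is the methylene end of the carbon-carbon double bond, and C2 carries one hydrogen and the amide group. Two bonds form, C4-C8 and O1-C2. C4-S7 drops to a single bond, and C8-C2 drops to a single bond as well. In the product the ring runs from O1 to S7, on to C4, on to C8, on to C2 and back to O1. The formal charges on S7 and O1 are gone there, and C2 and C4 are both drawn as stereocentres. For someone planning to make this ring, the open points are the height of the climb and the timing of the two new bonds.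

Unless something else is named, an energy here is an electronic energy at B3LYP-D3(BJ)/def2-SVP in the gas phase, and a barrier is counted from the complex of the two partners. By bond order is meant the Wiberg bond order in the IAO basis, by charge the IAO charge.

C4 is the carbon with the isopropyl group, and C8 is the one with two hydrogens. Look at the two forming bonds, C4-C8 and O1-C2: at 25% of the stretch of the path in which the bonds change the electronic energy at B3LYP-D3(BJ)/def2-SVP in the gas phase is 9.6 kcal/mol above the complex of the two partners, with C4-C8 at 2.35 Å (bond order 0.20), O1-C2 at 2.49 Å (0.11).

Where does the transition state lie? The transition state lies at 43% of the stretch of the path in which the bonds change. Judged by how far the bond changes have come, the transition state is early.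

How high is it? The calculation gives a barrier in electronic energy above the complex of the two partners at B3LYP-D3(BJ)/def2-SVP in the gas phase that comes to 12.5 kcal/mol, beside a barrier in electronic energy above the complex of the two partners at ωB97M-V/def2-TZVP//B3LYP-D3(BJ)/def2-SVP in the gas phase that comes to 20.6 kcal/mol.

Do C4-C8 and O1-C2 change together or one after the other? Along the path C4-C8 changes before O1-C2. C4-C8 is half changed at 45% of the stretch of the path in which the bonds change, and O1-C2 is half changed at 66% of that stretch.

How many stages does the path have? The path runs in one stage.

Now C4-C8 and O1-C2 once more: at 73% of the stretch of the path in which the bonds change the electronic energy at B3LYP-D3(BJ)/def2-SVP in the gas phase is 0.7 kcal/mol below the complex of the two partners, with C4-C8 at 1.64 Å (bond order 0.90), O1-C2 at 2.01 Å (0.57). At 73% of that stretch the path is not yet at its end: the energy there lies 38.2 kcal/mol above the minimum at the product end of the path. The step comes out with a -38.9 kcal/mol reaction energy in electronic energy between the minima at the two ends of the path at B3LYP-D3(BJ)/def2-SVP in the gas phase. A basis as small as def2-SVP describes oxidised sulfur poorly. On the same geometries the more reliable ωB97M-V/def2-TZVP gives this step a reaction energy of -32.2 kcal/mol.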